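`C=C/[CH:2]=[N+:7](\C)[CH2-:3].C[Se][CH:8]=[CH2:1]`

The ring to watch is the one of five reacting atoms at the saddle point, exo in shape: C2, N7, C3, C1 and C8. The step as drawn: `C=C/[CH:2]=[N+:7](\C)[CH2-:3].C[Se][CH:8]=[CH2:1]>>C=C[C@@H:2]1[N:7](C)[CH2:3][CH2:1][C@H:8]1[Se]C`. The step drawn here, read from left to right, is a 1,3-dipolar cycloaddition of an azomethine ylide to an alkene.

Take the left side atom by atom. The ylide partner is `C=C/[CH:2]=[N+:7](/[CH2-:3])C`. Its three reacting atoms run C2, N7, C3. C2 is a carbon with one hydrogen, double-bonded to N7, and it carries a vinyl group; the two carbons of that vinyl group bear no labels and stand outside the ring of reacting atoms. N7 has the formal plus charge and a methyl group, and its three carbon neighbours are C2, C3 and the methyl carbon. C3 is a methylene end with the formal minus charge, attached to N7 and to two hydrogens.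

The alkene partner is `[CH2:1]=[CH:8][Se]C`, vinyl methyl selenide. Its double bond runs from C8 to C1. C8 holds one hydrogen and a selenium atom, and that selenium carries a methyl group. C1 is the methylene end of the alkene, with two hydrogens.

Now the bonds. Two bonds form: C2-C8 joins the vinyl-bearing carbon of the ylide to the selenium-bearing carbon of the alkene, and C3-C1 joins the two methylene ends. C2-N7 drops to a single bond, and C8-C1 drops to a single bond. N7-C3 is drawn single on both sides of the arrow. No bond is drawn as breaking.

The product is `C=C[C@H:2]1[C@H:8]([Se]C)[CH2:1][CH2:3][N:7]1C`, a five-membered ring of one nitrogen and four carbons. Walking round it: N7, C2, C8, C1, C3, and back to N7. The substituents stay where they were: the vinyl group on C2, the selenium with its methyl group on C8, the methyl group on N7. C2 and C8 are neighbours in the ring, and both are drawn as stereocentres with a defined configuration. C1 and C3 are now adjacent methylene groups. The formal charges on N7 and C3 are gone, and the product is neutral. The double bond of the vinyl group is drawn the same on both sides.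

Energies are electronic, at B3LYP-D3(BJ)/def2-SVP in the gas phase, counted from the complex of the two partners; how far a bond has come means the share made of its change in Wiberg bond order between the path's two ends. The step has a barrier of 3.8 kcal/mol and a reaction energy of -48.1 kcal/mol. The saddle point has C2-C8 at 2.57 Å (bond order 0.21) and C3-C1 at 2.31 Å (bond order 0.32). The 258 steps of its class, computed alike, have a median of 27% for how far the two forming bonds have come at the saddle point, and eight of ten lie between 20% and 30%; here it is 24% on the mean: this step lies inside that span. Of these steps the half with a reaction energy of -43.0 kcal/mol or under has its saddle points at a median of 26%, the other half at 27%: within a point of each other: in this class the two halves do not part; this step is of the more downhill half. Over 87 classes computed alike the classes' saddle points lie at a median of 27% in the most downhill third of the classes, by their median reaction energies (-107.9 kcal/mol to -31.5 kcal/mol), of 39% in the middle third and of 51% in the third at the uphill end (-9.5 kcal/mol to +39.7 kcal/mol); this step's class, at -43.0 kcal/mol, stands in the first third; for related steps textbooks know this direction, the more downhill the earlier the saddle point, as the Hammond postulate. In this step's class the bonds have come within 7 points of the class's median in eight of ten or more of the steps: so much to allow for on a next step of the class. For steps of this kind the more reliable ωB97M-V/def2-TZVP puts the reaction energy about 9 kcal/mol lower than B3LYP-D3(BJ)/def2-SVP does, which would make it about -57 kcal/mol for this step. At ωB97M-V/def2-TZVP the median reaction energy for this step's class would be about -52 kcal/mol in place of -43.0 kcal/mol.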